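In `COC(=O)[C:2]1=[C:4](C(F)F)[C@@H:6]2O[C@H:7]1[CH:5]=[CH:8]2>>COC(=O)[c:2]1[c:4](C(F)F)[cH:6]o[cH:7]1.[CH:8]#[CH:5]` the bonds that have to break are C6-C8 and C7-C5, and no bond forms between atoms that start unbonded; everything else is a change of order at bonds already present. The reactant is bicyclic with an oxygen bridge: the oxygen is bonded to C6 and C7, and these two carbons are also joined by two carbon paths, one through C4 and C2, the other through C8 and C5. Three rings can be traced in the drawing: a six-membered carbocycle of C2, C4, C6, C8, C5 and C7, and two five-membered rings that share the oxygen, one with C2, C4, C6 and C7, the other with C5, C8, C6 and C7. C2 carries the methyl ester and C4 the difluoromethyl group, while C5, C6, C7 and C8 each carry one hydrogen. C2-C4 and C5-C8 are the two double bonds of the reactant. Cutting C6-C8 and C7-C5 removes the path through C8 and C5, which leaves as acetylene, and C5-C8 rises to a triple bond. The five-membered ring with C2 and C4 keeps its oxygen and becomes the furan: C6-C4 rises to a double bond, C2-C7 rises to a double bond, and C4-C2 drops to a single bond. Three electron pairs thus move around the six-membered ring, and the step is the reverse of a Diels-Alder addition of acetylene across C6 and C7 of the furan. The two breaking bonds differ as drawn: C6 is bonded to C4, which bears the difluoromethyl group, and C7 to C2, which bears the ester. C6 and C7 are stereocentres in the reactant, and neither remains one in the furan. How high is the barrier to this cycloreversion?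

Energies are electronic, at B3LYP-D3(BJ)/def2-SVP; the barrier is counted from the minimum at the reactant end of the path; each number in a solvent rests on single points at the gas-phase geometries and is set against the gas phase; 0.5 kcal/mol or less counts as about the same. For the passage from the bicyclic reactant to the furan and acetylene, the calculation finds a barrier of 36.9 kcal/mol in the gas phase. Acetonitrile lowers the barrier by 0.2 kcal/mol in the conductor-like model and raises it by 0.8 kcal/mol in SMD: the first counts as about the same as in the gas phase. Toluene lowers the barrier by 0.1 kcal/mol in the conductor-like model and raises it by 1.3 kcal/mol in SMD: the first counts as about the same as in the gas phase. Between the two solvents in the conductor-like model the barrier differs by 0.1 kcal/mol, which counts as about the same. Charges are IAO charges. The labelled atoms are the ring carbons C2, C4, C5, C6, C7 and C8 as drawn in the reactant: at them C6-C8 and C7-C5 break, C6-C4 and C2-C7 rise to double bonds, C5-C8 rises to a triple bond and C4-C2 drops to a single bond. At the transition state the labelled atoms bear 0.13 e more charge, signs aside, than at the reactant end of the path. Of every 100 steps computed alike whose labelled atoms bear over 0.10 e more charge, signs aside, at the transition state, acetonitrile in the conductor-like model lowers the barrier in 64, leaves it about the same in 21 and raises it in 15: this step is one of the 21 with about the same barrier; in SMD acetonitrile raises this step's barrier.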